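Begin with what the drawing can vouch for. The 4-methoxyphenyl member runs as `COc1ccc(/[CH:7]=[CH:9]/[CH2:8][B:2](Cl)Cl)cc1>>COc1ccc([C@@H:7]([CH:9]=[CH2:8])[B:2](Cl)Cl)cc1`, and the trimethylsilyl member runs as `C[Si](C)(C)/[CH:7]=[CH:9]/[CH2:8][B:2](Cl)Cl>>C[Si](C)(C)[C@H:7]([CH:9]=[CH2:8])[B:2](Cl)Cl`. In both reactants, boron B2 carries two chlorines and sits on the methylene carbon C8. C8 is joined to C9, and C9 is double-bonded to C7. Across the arrow, the B2-C7 bond forms and the B2-C8 bond breaks. C8-C9 rises to a double bond, and C9-C7 drops to a single bond. The members differ in one group, the one on C7. It is 4-methoxyphenyl in one member and trimethylsilyl in the other. That group therefore stands on a reacting atom, the very carbon that receives boron.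

What should such a group do to the barrier, judged from structures alone? The forecaster reasoned that the 4-methoxyphenyl group would conjugate strongly with the C7-C9 double bond in the reactant. It reasoned that C7 would leave that conjugation as it pyramidalized toward boron, and it judged that the whole profile would be pushed upward. The forecaster thought the trimethylsilyl group would have little such conjugation to forfeit, and it expected that group to stabilize developing negative character at C7 through polarization. The forecaster concluded that the trimethylsilyl member would have the lower barrier by a clear margin.

Unless something else is named, an energy here is an electronic energy at ωB97M-V/def2-TZVP on geometries from B3LYP-D3(BJ)/def2-SVP in the gas phase, and a barrier is counted from the reactant at its lowest located minimum. For the ranking of the two members, the blind forecast that the trimethylsilyl member would have the lower barrier holds: the barrier in electronic energy above the reactant at its lowest located minimum at ωB97M-V/def2-TZVP//B3LYP-D3(BJ)/def2-SVP in the gas phase for the trimethylsilyl member, 19.0 kcal/mol, is lower than that for the 4-methoxyphenyl member, 22.5 kcal/mol. The blind forecast of 3.0 kcal/mol for the gap by which the trimethylsilyl member would lie below the other, both barriers taken in electronic energy above the reactant at its lowest located minimum at ωB97M-V/def2-TZVP//B3LYP-D3(BJ)/def2-SVP in the gas phase, came out 0.5 kcal/mol too small, which counts as a hit. The barrier in electronic energy above the reactant at its lowest located minimum at ωB97M-V/def2-TZVP//B3LYP-D3(BJ)/def2-SVP in the gas phase of the 4-methoxyphenyl member lies 3.5 kcal/mol above that of the trimethylsilyl member. Does the ranking hang on the method used for the energies? The barrier in electronic energy above the reactant at its lowest located minimum at B3LYP-D3(BJ)/def2-SVP in the gas phase for the trimethylsilyl member, 21.2 kcal/mol, is lower than that for the 4-methoxyphenyl member, 26.3 kcal/mol.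

A barrier alone says little about the saddle points, and the bonds have to be inspected one at a time. Bond orders are Wiberg bond orders in the IAO basis, at B3LYP-D3(BJ)/def2-SVP. The group stands on C7. The bond to ask about next is B2-C7. The two members are about the same in the B2-C7 distance and the synchronicity, all at the transition state. What of the bond that has to break, B2-C8? B2-C8 at the transition state of the 4-methoxyphenyl member, 1.92 Å, is longer than that bond at the transition state of the trimethylsilyl member, 1.84 Å. How do the two bonds compare inside each structure? In bond lengths, B2-C7 at the transition state of the 4-methoxyphenyl member, 1.74 Å, is shorter than B2-C8, 1.92 Å, and B2-C8 at the transition state of the trimethylsilyl member, 1.84 Å, is longer than B2-C7, 1.77 Å. Lengths are one measure, and bond orders are another. At the transition state of the trimethylsilyl member, B2-C8 is less advanced than B2-C7, and at the transition state of the 4-methoxyphenyl member, B2-C7 is further along than B2-C8. How far has the change gone overall? The mean share of their change in bond order that the two forming and breaking bonds have made at the transition state of the 4-methoxyphenyl member, 58%, is larger than that at the transition state of the trimethylsilyl member, 50%. And where on the path do these structures stand? The transition state is central in both members.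

Where does each step end? The reaction energy in electronic energy between the separate, relaxed molecules of the two sides at ωB97M-V/def2-TZVP//B3LYP-D3(BJ)/def2-SVP in the gas phase for the 4-methoxyphenyl member, 4.6 kcal/mol, is higher than that for the trimethylsilyl member, -4.9 kcal/mol.

Does the B2-C8 distance at the transition state go along with the barrier in this pair?

In this pair the lower barrier in electronic energy above the reactant at its lowest located minimum at ωB97M-V/def2-TZVP//B3LYP-D3(BJ)/def2-SVP in the gas phase goes with the shorter B2-C8 distance at the transition state.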